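`C[c:4]1[cH:8][cH:1]c(=O)o[cH:6]1.CN(C)C(=O)[C:2]#[CH:3]`

The ring partner is a six-membered ring that holds one oxygen atom and one carbonyl carbon. C1 is bonded to the carbonyl carbon and carries a hydrogen. C6 is bonded to the ring oxygen and carries a hydrogen as well. C4, the neighbour of C6, bears the methyl group, and C8 lies between C4 and C1. C1 and C6 are linked through the carbonyl carbon and the ring oxygen on one side of the ring, and through C8 and C4 on the other. The second partner holds the triple bond C2-C3: C2 bears the dimethylamide group, and C3 carries a hydrogen.

As drawn, the reaction is `C[c:4]1[cH:8][cH:1]c(=O)o[cH:6]1.CN(C)C(=O)[C:2]#[CH:3]>>CN(C)C(=O)[C:2]1=[CH:3][C@H:6]2OC(=O)[C@@H:1]1[CH:8]=[C:4]2C`. As drawn, from left to right, this step is a Diels-Alder reaction of a 2-pyrone with an alkyne.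

The drawing names the two new bonds, C1-C2 and C6-C3. On the product side, C2-C3 and C8-C4 are double bonds, and C1-C8 and C4-C6 are single bonds. The carbonyl carbon stays on C1 and the ring oxygen stays on C6, so these two atoms now form a bridge between C1 and C6. The dimethylamide group stays on C2, and the methyl group stays on C4.

Throughout, energies are given in electronic energy at B3LYP-D3(BJ)/def2-SVP in the gas phase, unless something else is named, and a barrier is counted from the complex of the two partners. Here, by bond order is meant the Wiberg bond order in the IAO basis. The path runs in one stage. Look at the pairs C1 with C2 and C6 with C3, the atoms of the two new bonds: 1% into the stretch of the path in which the bonds change, the electronic energy at B3LYP-D3(BJ)/def2-SVP in the gas phase stands at 14.9 kcal/mol above the complex of the two partners; C1-C2 is 2.76 Å long (bond order 0.04), C6-C3 is 2.54 Å long (0.07).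

C1, C2, C3 and C6 remain the atoms to watch. Where on the stretch does the transition state lie? The transition state comes at 37% of the stretch of the path in which the bonds change.

And how high is that point? The climb comes out as a barrier of 26.7 kcal/mol in electronic energy above the complex of the two partners at B3LYP-D3(BJ)/def2-SVP in the gas phase. Beside it stands a barrier of 28.4 kcal/mol in electronic energy above the complex of the two partners at ωB97M-V/def2-TZVP//B3LYP-D3(BJ)/def2-SVP in the gas phase.

How far have C1-C2 and C6-C3 come at the transition state? The two forming bonds have made 34% of their change in bond order at the transition state, on average: by that measure (under 40% early, over 60% late) it is early; where it lies on the way, in per cent of the stretch, is another measure.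

Then the pairs C1 with C2 and C6 with C3 come up again: 98% into the stretch of the path in which the bonds change, the electronic energy at B3LYP-D3(BJ)/def2-SVP in the gas phase stands at 15.9 kcal/mol below the complex of the two partners; C1-C2 is 1.64 Å long (bond order 0.89), C6-C3 is 1.55 Å long (0.97).

The point at 98% of that stretch is not the path's end: its energy stands 11.2 kcal/mol above the minimum at the product end of the path. The calculation gives a -27.1 kcal/mol reaction energy in electronic energy between the minima at the two ends of the path at B3LYP-D3(BJ)/def2-SVP in the gas phase.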